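A: In `C[C@@]1(C(F)(F)F)C[C@@H:4]2[N:2]=[N:9][C@@:8]1(C)[N:3]=[N:1]2>>C[C@@]1(C(F)(F)F)C[CH:4]=[N:2][N:9]=[C:8]1C.[N:1]#[N:3]` the bonds to break are C8-N3 and N1-C4, and no bond forms between atoms that were apart.

B: Read me the reactant.

A: `C[C@@]1(C(F)(F)F)C[C@H:4]2[N:1]=[N:3][C@:8]1(C)[N:9]=[N:2]2` is a bicycle with bridgeheads C4 and C8. C4 carries a hydrogen, C8 a methyl group. Three bridges of two atoms join them: N2 and N9; N3 and N1; and a methylene on C4 linked to a carbon on C8, and that carbon bears a methyl group and a trifluoromethyl group.

B: And what has to change in the bonds that stay?

A: C8-N9 rises to a double bond, and so does C4-N2, while N2-N9 drops to a single bond. N3-N1 goes off as the triple bond of `N#N`. The other product, `CC1=NN=CC[C@@]1(C)C(F)(F)F`, is a six-membered ring of four carbons and two nitrogens.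

B: Give the step its name.

A: As drawn, from left to right, this step is a retro-Diels-Alder loss of dinitrogen from the bicyclic adduct of an azine and an alkene.

B: Two questions stay open. How high is the barrier? And how many numbers can that one saddle point carry, depending on where the count starts and on the level?

A: Unless something else is named, an energy here is an electronic energy at ωB97M-V/def2-TZVP on geometries from B3LYP-D3(BJ)/def2-SVP in the gas phase, and a barrier is counted from the reactant at its lowest located minimum. The saddle point of this step carries a 12.0 kcal/mol barrier in electronic energy above the reactant at its lowest located minimum at ωB97M-V/def2-TZVP//B3LYP-D3(BJ)/def2-SVP in the gas phase.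

B: The left of the arrow holds one molecule. Which other starting point is there?

A: Taken along the path itself, the calculation finds a 12.0 kcal/mol barrier in electronic energy above the minimum at the reactant end of the path at ωB97M-V/def2-TZVP//B3LYP-D3(BJ)/def2-SVP in the gas phase.

B: Now hold the geometries and change the level. What does each level give?

A: With the saddle point and the minima on both sides kept as optimised at B3LYP-D3(BJ)/def2-SVP, the barrier in electronic energy above the reactant at its lowest located minimum in the gas phase comes to 9.2 kcal/mol at B3LYP-D3(BJ)/def2-SVP, 9.2 kcal/mol at B3LYP-D3(BJ)/6-31G(d), 10.8 kcal/mol at M06-2X/6-311+G(d,p), 12.3 kcal/mol at ωB97X-D/def2-TZVP and 12.0 kcal/mol at ωB97M-V/def2-TZVP.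

B: How far does each one move from the level of the geometry?

A: Set against B3LYP-D3(BJ)/def2-SVP, B3LYP-D3(BJ)/6-31G(d)//B3LYP-D3(BJ)/def2-SVP moves the barrier, counted from the reactant at its lowest located minimum, by 0.0 kcal/mol, which counts as about the same, both in electronic energy in the gas phase.

B: And the next?

A: Set against B3LYP-D3(BJ)/def2-SVP, M06-2X/6-311+G(d,p)//B3LYP-D3(BJ)/def2-SVP raises the barrier, counted from the reactant at its lowest located minimum, by 1.6 kcal/mol, both in electronic energy in the gas phase.

B: And then?

A: Set against B3LYP-D3(BJ)/def2-SVP, ωB97X-D/def2-TZVP//B3LYP-D3(BJ)/def2-SVP raises the barrier, counted from the reactant at its lowest located minimum, by 3.1 kcal/mol, both in electronic energy in the gas phase.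

B: Where does the step lead?

A: The step has a reaction energy of -38.7 kcal/mol in electronic energy between the minima at the two ends of the path at ωB97M-V/def2-TZVP//B3LYP-D3(BJ)/def2-SVP in the gas phase. The calculation gives a reaction energy of -36.6 kcal/mol in electronic energy between the minima at the two ends of the path at B3LYP-D3(BJ)/def2-SVP in the gas phase.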